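How high is the barrier of the step `[CH2:1]=[CH:7][CH:3]=[CH2:2].COc1ccccc1[CH:9]=[O:5]>>COc1ccccc1[C@@H:9]1[CH2:1][CH:7]=[CH:3][CH2:2][O:5]1` at each of four levels of theory that share their optimised structures?

The answer starts from the drawing. C9 is the aldehyde carbon: it bears one hydrogen and the benzene ring, and the ring carbon next to the point of attachment carries a methoxy group. O5 is the aldehyde oxygen. In the four-carbon chain, C1 and C2 are unsubstituted methylene ends, joined through C7 and C3. Two bonds form, C1-C9 and C2-O5. C9-O5 drops to a single bond, as do C1-C7 and C3-C2, and C7-C3 rises to a double bond. C9, C1, C7, C3, C2 and O5 then make up a six-membered ring with the aryl group on C9.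

As drawn, from left to right, this step is a hetero-Diels-Alder reaction of a diene with a heterodienophile.

The saddle point and the minima on both sides were optimised at B3LYP-D3(BJ)/def2-SVP, in gas phase. At that saddle point the reacting atoms form a ring of six atoms, and the transition state is endo. Every other level in this answer is a single point on those geometries.

Three questions stay open. What barrier and what reaction energy does the geometry's own level give? What do the single points give? How far does each barrier lie from the one at the geometry's own level?

The level is B3LYP-D3(BJ)/def2-SVP in the gas phase, the energies are given in electronic energy and a barrier is counted from the separated molecules, unless something else is named. The step has a barrier of 20.0 kcal/mol in electronic energy above the separated molecules at B3LYP-D3(BJ)/def2-SVP in the gas phase. Its overall balance is a -22.9 kcal/mol reaction energy in electronic energy between the separate, relaxed molecules of the two sides at B3LYP-D3(BJ)/def2-SVP in the gas phase.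

What does B3LYP/6-31G(d) give? On those geometries the step has a barrier of 29.1 kcal/mol in electronic energy above the separated molecules at B3LYP/6-31G(d)//B3LYP-D3(BJ)/def2-SVP in the gas phase. Its overall balance is a -15.7 kcal/mol reaction energy in electronic energy between the separate, relaxed molecules of the two sides at B3LYP/6-31G(d)//B3LYP-D3(BJ)/def2-SVP in the gas phase. Going from B3LYP-D3(BJ)/def2-SVP to B3LYP/6-31G(d)//B3LYP-D3(BJ)/def2-SVP, in electronic energy in the gas phase, raises the barrier, counted from the separated molecules, by 9.1 kcal/mol.

What of ωB97X-D/def2-SVP, which keeps the basis set of the geometry's own level? On the same geometries the step has a barrier of 23.3 kcal/mol in electronic energy above the separated molecules at ωB97X-D/def2-SVP//B3LYP-D3(BJ)/def2-SVP in the gas phase. Its overall balance is a -28.9 kcal/mol reaction energy in electronic energy between the separate, relaxed molecules of the two sides at ωB97X-D/def2-SVP//B3LYP-D3(BJ)/def2-SVP in the gas phase. Going from B3LYP-D3(BJ)/def2-SVP to ωB97X-D/def2-SVP//B3LYP-D3(BJ)/def2-SVP, in electronic energy in the gas phase, raises the barrier, counted from the separated molecules, by 3.3 kcal/mol.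

And ωB97X-D/def2-TZVP, which changes the basis set of the previous level? On those geometries once again, the step has a barrier of 26.7 kcal/mol in electronic energy above the separated molecules at ωB97X-D/def2-TZVP//B3LYP-D3(BJ)/def2-SVP in the gas phase. Its overall balance is a -22.9 kcal/mol reaction energy in electronic energy between the separate, relaxed molecules of the two sides at ωB97X-D/def2-TZVP//B3LYP-D3(BJ)/def2-SVP in the gas phase. Going from B3LYP-D3(BJ)/def2-SVP to ωB97X-D/def2-TZVP//B3LYP-D3(BJ)/def2-SVP, in electronic energy in the gas phase, raises the barrier, counted from the separated molecules, by 6.7 kcal/mol.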